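I begin with what the forecaster could see: two structures, the bonds that change, the level and the medium. It could see no number from the calculation. I stand where it stood and read the drawing. The reaction as drawn is `[H]/N=[CH:6]\[C:8](=O)O.N=[C:1]=[O:9]>>[H]/N=[CH:6]\[C:1](=N/[H])[O:9][C:8](=O)O`. Partner A is `[H]/N=[CH:6]\[C:8](=O)O`, which bears C6 and C8, and partner B is `N=[C:1]=[O:9]`, which bears C1 and O9.

Now the atoms. C6 carries a double bond to nitrogen, and it also carries the carboxyl carbon C8. C1 stands between a nitrogen and O9. C6-C1 forms. C8-O9 forms. C8-C6 breaks. C1-O9 drops to a single bond. The reacting atoms C6, C1, O9 and C8 make a ring of four atoms at the transition state. I commit to that much and go on to the forecast.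

The forecaster reasoned that C6 would be a poor nucleophile. It reasoned that the carboxyl group would leave C6 too little charge for the attack on C1. The forecaster expected C8 to migrate toward an oxygen of only modest basicity. The forecaster judged the push weak and the overlap poor in a tight four-center geometry. It expected all of this to raise the barrier. The forecaster reasoned that bond making and bond breaking would be coupled through the ring. It expected the product to be of similar stability to the reactant. It expected a central transition state with partial bonds of comparable length. It expected C6-C1 to be slightly longer than C8-O9.

Now I need energies. Barriers are counted from the complex of the two partners; unless something else is named they are given in electronic energy, in the gas phase, at ωB97M-V/def2-TZVP//B3LYP-D3(BJ)/def2-SVP. This step carries a reaction energy in electronic energy between the minima at the two ends of the path at ωB97M-V/def2-TZVP//B3LYP-D3(BJ)/def2-SVP in the gas phase that comes to 10.5 kcal/mol. At this level, between these minima, the step is more uphill than the forecast of similar stability implied. Next, the path itself. The path has a single stage.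

How do the frontier orbitals of the partners pair up? The gap from the HOMO of partner B to the LUMO of partner A at B3LYP-D3(BJ)/def2-SVP, 6.2 eV, is smaller than the gap from the HOMO of partner A to the LUMO of partner B at B3LYP-D3(BJ)/def2-SVP, 7.9 eV.

Which partner pays for reaching the shape of the saddle point? The electronic distortion energy of partner B at B3LYP-D3(BJ)/def2-SVP in the gas phase, 23.3 kcal/mol, is smaller than that of partner A, 42.5 kcal/mol. I want the whole balance of that climb. The 42.5 kcal/mol of electronic energy to distort partner A, the 23.3 kcal/mol of electronic energy to distort partner B and the electronic interaction energy of 16.3 kcal/mol between them add up to the barrier of 82.1 kcal/mol in electronic energy above the separated molecules at B3LYP-D3(BJ)/def2-SVP in the gas phase.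

Now the height that the forecast spoke of. The calculation gives a 93.0 kcal/mol barrier in electronic energy above the complex of the two partners at ωB97M-V/def2-TZVP//B3LYP-D3(BJ)/def2-SVP in the gas phase. The blind forecast of 48.0 kcal/mol for the barrier in electronic energy above the complex of the two partners at ωB97M-V/def2-TZVP//B3LYP-D3(BJ)/def2-SVP in the gas phase lies 45.0 kcal/mol under the calculated value.

I turn to the geometry, one bond at a time. The optimised structure has C6-C1 at 1.89 Å at the transition state. The forecast of 2.05 Å for C6-C1 is 0.16 Å longer than the calculated value. The second new bond comes next, with C8-O9 at 1.69 Å. The forecast of 1.95 Å for C8-O9 is 0.26 Å longer than the calculated value. The product holds C6-C1 at 1.49 Å at the product end of the path and C8-O9 at 1.37 Å. The bond that breaks shows C8-C6 at 1.51 Å at the reactant end of the path and C8-C6 at 1.88 Å at the transition state.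

Lengths alone leave me one question: how far has each bond come? I fix a convention here: the bond orders are of Wiberg's kind, in the IAO basis and the charges are IAO charges, at B3LYP-D3(BJ)/def2-SVP. The three changing bonds show C6-C1 with a bond order of 0.42 at the transition state, C8-O9 with a bond order of 0.47 and C8-C6 with a bond order of 0.46. The ring also holds C1-O9 with a bond order of 1.36. C6-C1 stands at 42% of its change in bond order. C8-O9 stands at 50% of its change in bond order, and C8-C6 stands at 52% of its change in bond order. C8-C6 and C8-O9 are about equally far along at the transition state. The three forming and breaking bonds have made 48% of their change in bond order on average at the transition state. The step has a synchronicity of 0.94 at the transition state.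

That leaves the place of the saddle point on the path. The blind forecast that the transition state would be central holds: the saddle point is central.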